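`[CH2:2]=[S+:8][O-:6].COC(=O)[CH:4]=[CH2:1]>>COC(=O)[C@@H:4]1[O:6][S:8][CH2:2][CH2:1]1`

`[CH2:2]=[S+:8][O-:6].CO[CH:4]=[CH2:1]>>CO[C@H:4]1[O:6][S:8][CH2:2][CH2:1]1`

The two reactions shown share their class: either one, taken from left to right as drawn, is a 1,3-dipolar cycloaddition of a sulfine (a thiocarbonyl oxide) to an alkene.

Same in the methoxycarbonyl member and the methoxy member: the sulfine on the left-hand side, with C2 double-bonded to S8 and O6 on S8, a formal plus on S8 and a formal minus on O6. Beside it stands an alkene, its methylene end C1 double-bonded to C4. The right-hand side is one molecule, a five-membered ring running C4, O6, S8, C2, C1 and back to C4. Two bonds are new there: C2-C1 and O6-C4. No bond is gone outright: C2-S8 drops to a single bond, C1-C4 drops to a single bond, and the formal charges are gone. The one changed group is the substituent on C4: methoxycarbonyl in the methoxycarbonyl member, joined through its carbonyl carbon; methoxy in the methoxy member, joined through its oxygen. On the left it sits on an alkene carbon, on the right on a ring carbon: both times directly on C4, an atom whose bonds change.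

What is compared throughout is the electronic reaction energy in the gas phase; a reaction energy is, for both members, the difference between the separate, relaxed molecules of the two sides, left-hand side subtracted from right-hand side; lower means further towards the negative; at 1.0 kcal/mol or less apart, two reaction energies are too close to call; the same structures, those optimised at B3LYP-D3(BJ)/def2-SVP, are used at both levels.

At B3LYP/def2-SVP the reaction energy of the methoxycarbonyl member is -37.3 kcal/mol and that of the methoxy member -45.3 kcal/mol: the methoxy member is lower in reaction energy by 8.0 kcal/mol.

The methoxycarbonyl member has a reaction energy of -43.6 kcal/mol at B3LYP-D3(BJ)/def2-SVP, the methoxy member one of -50.5 kcal/mol; the methoxy member's reaction energy is the lower of the two, by 6.9 kcal/mol.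

The difference, the methoxy member's reaction energy less the methoxycarbonyl member's, is itself a reaction energy: that of a formal exchange, the methoxy member's reaction run forwards and the methoxycarbonyl member's run backwards.

On going from B3LYP/def2-SVP to B3LYP-D3(BJ)/def2-SVP the reaction energy of the methoxycarbonyl member shifts by -6.3 kcal/mol, the one of the methoxy member by -5.2 kcal/mol: the difference goes from -8.0 kcal/mol to -6.9 kcal/mol, a change of 1.1 kcal/mol.

Within the class (495 counted pairs from 378 reactions), this change of level shifts a reaction energy by 9.3 kcal/mol and the difference within a pair by 0.5 kcal/mol, median sizes; in eight pairs out of ten the difference changes by at most 1.2 kcal/mol; 386 pairs can be ranked at B3LYP/def2-SVP, and at B3LYP-D3(BJ)/def2-SVP the ranking is unchanged in 357, reversed in none and lost, as too close, in 29; the pairs counted for the class include this pair.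

In the case of one more pair from this class, the difference at B3LYP/def2-SVP serves as the estimate at B3LYP-D3(BJ)/def2-SVP, to within 1.2 kcal/mol eight times out of ten; of the 386 ranked pairs the ranking survives in 357; a difference changes by 0.5 kcal/mol in the median, a reaction energy on its own shifts by 9.3 kcal/mol: at least twice as much; what is measured is the change of level, not the error of either level.

Held against that rule, this pair's difference changes by 1.1 kcal/mol, within the rule's 1.2 kcal/mol; and the methoxy member keeps the lower reaction energy from B3LYP/def2-SVP to B3LYP-D3(BJ)/def2-SVP.

How often such an estimate holds was counted on some computed cases of the class; for further cases it may hold less often.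

A basis as small as def2-SVP describes oxidised sulfur poorly. With the geometries unchanged, a better level, ωB97M-V/def2-TZVP, gives reaction energies of -34.5 kcal/mol for the methoxycarbonyl member and -41.0 kcal/mol for the methoxy member.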